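What is the barrier of the step `C[S@@:9](=[O:5])[CH2:1]/[CH:8]=[CH:3]/c1ccc(Br)cc1>>C[S:9][O:5][C@H:3](c1ccc(Br)cc1)[CH:8]=[CH2:1]`, and what does that one word cover when the same saddle point can be quoted as several numbers?

The bond C3-O5 forms and the bond C1-S9 breaks. The oxygen O5 starts on sulfur and ends on C3, at the other end of the three-carbon chain, and it stays attached to S9 in the product. In the reactant, C1 is a methylene group between S9 and the alkene carbon C8, and C3 is the alkene carbon that bears the para-bromophenyl ring. Read across the arrow, the double bond moves: C8-C1 rises to a double bond, and C3-C8 drops to a single bond. S9-O5 drops to a single bond as well, and sulfur ends with its methyl group and O5 as neighbours. C1 becomes the methylene end of a vinyl group on C3. The drawing also fixes the configuration at S9 in the reactant and at C3 in the product.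

As drawn, from left to right, this step is a [2,3]-sigmatropic rearrangement of an allylic sulfoxide or selenoxide (the Mislow-Evans type).

At the transition state the reacting atoms C1, C8, C3, O5 and S9 form a ring of five atoms. Four questions are open. How high does the saddle point stand above the reactant? Does that height change when other levels of theory are applied to the same structures? What happens to it when a solvent continuum surrounds the molecule? And does the product lie above or below the reactant?

To put a number on any of this, a convention is needed: unless something else is named, an energy here is an electronic energy at ωB97M-V/def2-TZVP on geometries from B3LYP-D3(BJ)/def2-SVP in the gas phase and a barrier is counted from the reactant at its lowest located minimum. On that footing the reactant faces a 26.3 kcal/mol barrier above the reactant at its lowest located minimum, in electronic energy at ωB97M-V/def2-TZVP//B3LYP-D3(BJ)/def2-SVP in the gas phase.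

Now the geometries stay as they are and the energy evaluation alone is exchanged. Level after level on the same structures (the saddle point and the minima on both sides, from B3LYP-D3(BJ)/def2-SVP), the barrier in electronic energy above the reactant at its lowest located minimum in the gas phase reads 13.3 kcal/mol at B3LYP-D3(BJ)/def2-SVP, 15.2 kcal/mol at B3LYP-D3(BJ)/6-31G(d), 21.4 kcal/mol at M06-2X/6-31G(d) and 26.3 kcal/mol at ωB97M-V/def2-TZVP. Each shift has the level of the geometries as its reference. For the first comparison, set against B3LYP-D3(BJ)/def2-SVP, B3LYP-D3(BJ)/6-31G(d)//B3LYP-D3(BJ)/def2-SVP raises the barrier, counted from the reactant at its lowest located minimum, by 1.9 kcal/mol; both barriers are in electronic energy in the gas phase. For the second, set against B3LYP-D3(BJ)/def2-SVP, M06-2X/6-31G(d)//B3LYP-D3(BJ)/def2-SVP raises the barrier, counted from the reactant at its lowest located minimum, by 8.1 kcal/mol; both barriers are in electronic energy in the gas phase.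

The solvent comes last. The first of two solvents enters through two continuum models. With one of them, the barrier, counted from the reactant at its lowest located minimum, rises by 2.6 kcal/mol on the way from the gas phase into a conductor-like polarizable continuum model of acetonitrile, at B3LYP-D3(BJ)/def2-SVP, in electronic energy. With the other, the barrier, counted from the reactant at its lowest located minimum, rises by 2.2 kcal/mol on the way from the gas phase into the SMD (solvation model based on density) continuum model of acetonitrile, at B3LYP-D3(BJ)/def2-SVP, in electronic energy. The second solvent gets the same treatment. Here the barrier, counted from the reactant at its lowest located minimum, rises by 1.4 kcal/mol on the way from the gas phase into a conductor-like polarizable continuum model of toluene, at B3LYP-D3(BJ)/def2-SVP, in electronic energy. In its other model, the barrier, counted from the reactant at its lowest located minimum, rises by 1.3 kcal/mol on the way from the gas phase into the SMD (solvation model based on density) continuum model of toluene, at B3LYP-D3(BJ)/def2-SVP, in electronic energy.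

The last question is where the step leads: to the drawn product `C=C[C@H](OSC)c1ccc(Br)cc1`. The step shows a reaction energy of 2.6 kcal/mol between the minima at the two ends of the path, in electronic energy at ωB97M-V/def2-TZVP//B3LYP-D3(BJ)/def2-SVP in the gas phase. The same path has a reaction energy of -6.1 kcal/mol between the minima at the two ends of the path, in electronic energy at B3LYP-D3(BJ)/def2-SVP in the gas phase.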